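`COC/[N:8]=[C:6](\C)[O:7][C:1](C)=O`

Start with what the drawing can vouch for. In both molecules C6 carries a methyl group, a double bond to N8 and a single bond to O7, and O7 carries an acetyl group whose carbonyl carbon is C1. The reaction moves that acetyl group from oxygen to nitrogen: N8-C1 forms and O7-C1 breaks, while C6-O7 rises to a double bond and C6-N8 drops to a single bond. All of this is common to `COC/[N:8]=[C:6](\C)[O:7][C:1](C)=O` and `COc1cccc(/[N:8]=[C:6](\C)[O:7][C:1](C)=O)c1`. The one thing changed is the group on N8, methoxymethyl in the first and 3-methoxyphenyl in the second. It sits directly on an atom that gains a bond.

What might such a group do to the barrier? The forecaster reasoned that the barrier should depend chiefly on how available the lone pair on N8 would be. It expected the aryl ring to draw electron density through its sigma framework. It reasoned that conjugation between the ring and the carbon-nitrogen double bond would be partly sacrificed on the way to the transition state. It expected the meta methoxy group to do little to offset this. For the methoxymethyl member it expected a more localized and more nucleophilic lone pair and no conjugation to lose. The forecaster concluded that the methoxymethyl member would have the lower barrier and guessed a figure for the gap.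

Barriers are counted from the reactant at its lowest located minimum; unless something else is named they are given in electronic energy, in the gas phase, at ωB97M-V/def2-TZVP//B3LYP-D3(BJ)/def2-SVP. On the order of the two members, the blind forecast that the methoxymethyl member would have the lower barrier holds: the barrier in electronic energy above the reactant at its lowest located minimum at ωB97M-V/def2-TZVP//B3LYP-D3(BJ)/def2-SVP in the gas phase for the 3-methoxyphenyl member, 20.6 kcal/mol, is higher than that for the methoxymethyl member, 18.2 kcal/mol. The blind forecast of 3.0 kcal/mol for the gap by which the methoxymethyl member would lie below the other, both barriers taken in electronic energy above the reactant at its lowest located minimum at ωB97M-V/def2-TZVP//B3LYP-D3(BJ)/def2-SVP in the gas phase, came out 0.6 kcal/mol too large, which counts as a hit. How far apart do the two barriers stand? The barrier in electronic energy above the reactant at its lowest located minimum at ωB97M-V/def2-TZVP//B3LYP-D3(BJ)/def2-SVP in the gas phase of the 3-methoxyphenyl member lies 2.4 kcal/mol above that of the methoxymethyl member.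

A number like that says nothing yet about the structures behind it, and the transition states have to be looked at next. Charges are IAO charges and bond orders are Wiberg bond orders in the IAO basis, at B3LYP-D3(BJ)/def2-SVP. Where on the path does each transition state stand? In the calculation, the transition state is central in both members. How far have N8-C1 and O7-C1 come in each member, and what do O7 and C1 carry? The two members are about the same in the mean share of their change in bond order that the two forming and breaking bonds have made, the charge on O7 and the charge on C1, all at the transition state. That leaves the atom that bears the changed group. At N8, the charge on N8 at the transition state of the 3-methoxyphenyl member, -0.28 e, is more positive than that at the transition state of the methoxymethyl member, -0.34 e. How evenly do the bonds change in each member? The synchronicity at the transition state of the 3-methoxyphenyl member, 0.85, is smaller than that at the transition state of the methoxymethyl member, 0.92.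

A sceptic also wants to know where the step ends. The reaction energy in electronic energy between the separate, relaxed molecules of the two sides at ωB97M-V/def2-TZVP//B3LYP-D3(BJ)/def2-SVP in the gas phase for the 3-methoxyphenyl member, -11.7 kcal/mol, is higher than that for the methoxymethyl member, -17.6 kcal/mol. One question remains: what do the two barriers look like at the level used for the geometries? The barrier in electronic energy above the reactant at its lowest located minimum at B3LYP-D3(BJ)/def2-SVP in the gas phase for the methoxymethyl member, 16.4 kcal/mol, is lower than that for the 3-methoxyphenyl member, 17.7 kcal/mol.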